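What changes in the ketene and alkyne cycloaddition when the 2-furyl group on the alkyne is replaced by chloro?

Let us start with the drawings. The ketene `C[C:8](C)=[C:6]=O` has two methyl groups on C8 and its oxygen on C6. The alkyne is `[CH:3]#[C:5]c1ccco1` in the 2-furyl member and `[CH:3]#[C:5]Cl` in the chloro member. Each alkyne has a hydrogen on C3, and the varied group sits on C5, an atom that gains a bond. Two bonds form, C8-C3 and C6-C5, while C8-C6 drops to a single bond and C3-C5 drops from a triple to a double bond. The product is a four-membered ring ketone, `CC1(C)C=C(c2ccco2)C1=O` or `CC1(C)C=C(Cl)C1=O`.

The forecaster reasoned that the 2-furyl ring would raise the alkyne's energy as a nucleophile toward C6. It thought the ring could delocalise developing positive charge through conjugation. The forecaster expected the chloro group to make the alkyne a poorer nucleophile, and it judged that the lone pairs of chlorine would donate more weakly than the ring. The forecaster concluded that the 2-furyl member would have the lower barrier, and it judged the margin to be typical of swapping a withdrawing halogen for a donating aryl group.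

Energies are given in electronic energy at ωB97M-V/def2-TZVP//B3LYP-D3(BJ)/def2-SVP in the gas phase, unless something else is named, and a barrier is counted from the separated molecules. The blind forecast that the 2-furyl member would have the lower barrier holds: the barrier in electronic energy above the separated molecules at ωB97M-V/def2-TZVP//B3LYP-D3(BJ)/def2-SVP in the gas phase for the chloro member, 31.0 kcal/mol, is higher than that for the 2-furyl member, 29.0 kcal/mol. As to the size of the gap, the blind forecast of 5.0 kcal/mol for the gap by which the 2-furyl member would lie below the other, both barriers taken in electronic energy above the separated molecules at ωB97M-V/def2-TZVP//B3LYP-D3(BJ)/def2-SVP in the gas phase, came out 3.0 kcal/mol too large. From one member to the other, the barrier in electronic energy above the separated molecules at ωB97M-V/def2-TZVP//B3LYP-D3(BJ)/def2-SVP in the gas phase of the chloro member lies 2.0 kcal/mol above that of the 2-furyl member.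

Now the transition states. The charges are IAO charges and the bond orders are of Wiberg's kind, in the IAO basis, at B3LYP-D3(BJ)/def2-SVP. Start with C6-C5, the new bond at the carbon that carries the varied group. There the 2-furyl member shows a C6-C5 distance of 1.76 Å at the transition state of the 2-furyl member, and the chloro member shows a C6-C5 distance of 1.79 Å at the transition state of the chloro member. The next bond to ask about is C8-C3, at the other alkyne carbon. C8-C3 at the transition state of the 2-furyl member, 2.76 Å, is shorter than that bond at the transition state of the chloro member, 2.91 Å. Within each member, C6-C5 is further along than C8-C3 at the transition state of the 2-furyl member, and at the transition state of the chloro member, C6-C5 is further along than C8-C3. Along the path as a whole, the transition state is early in both members.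

Charges come next, on the two alkyne carbons. The charge on C5 at the transition state of the 2-furyl member, 0.00 e, is more positive than that at the transition state of the chloro member, -0.05 e, and the charge on C3 at the transition state of the chloro member, -0.15 e, is more negative than that at the transition state of the 2-furyl member, -0.12 e. On the ketene side, the two members are about the same in the charge on C8 and the charge on C6, all at the transition state. At the end of the step, the reaction energy in electronic energy between the separate, relaxed molecules of the two sides at ωB97M-V/def2-TZVP//B3LYP-D3(BJ)/def2-SVP in the gas phase for the chloro member, -50.6 kcal/mol, is lower than that for the 2-furyl member, -46.7 kcal/mol.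

Does the C8-C3 distance at the transition state go along with the barrier here?

In this pair the lower barrier in electronic energy above the separated molecules at ωB97M-V/def2-TZVP//B3LYP-D3(BJ)/def2-SVP in the gas phase goes with the shorter C8-C3 distance at the transition state.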